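Let us start with what is drawn. One partner is plain ethylene, `[CH2:9]=[CH2:8]`, two methylene ends, C9 and C8, and nothing else on them. The other is `C=[C:4]=[CH:5][CH2:2]C`: C4 is the middle carbon of the cumulated pair of double bonds, with an unlabelled methylene end on one side and C5 on the other. C5 is joined to C2, and C2 carries a methyl group and the hydrogen H2. In the product `C=[C:4](/[CH:5]=[CH:2]\C)[CH2:8][CH3:9]` we see what has to happen. C8-C4 forms, C9-H2 forms, and C2-H2 breaks. C5-C2 rises to a double bond, C4-C5 drops to a single bond, and C8-C9 drops to a single bond. The reacting atoms H2, C2, C5, C4, C8 and C9 make a ring of six atoms at the transition state.

What would one expect from the structures alone? The forecaster reasoned that neither partner carries a group that would ease the reaction. It reasoned that a hydrogen shift and a carbon-carbon bond would have to be organised at once in the ring, so the climb should be demanding. The forecaster thought that the middle carbon of the cumulated system should be a better place to bond than an ordinary alkene carbon, and that the conjugated diene should help the later part of the path. On the sequence, the forecaster pictured the carbon-carbon bond building while H2 would still sit mostly on C2, with the hydrogen expected to cross afterwards. The forecaster assumed one cyclic transition state, so the path should run in one stage. The forecaster judged that the transition state should be central between complex and product.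

Now we walk the path, and we need two conventions on the board. For the energies, what follows is electronic energy at B3LYP-D3(BJ)/def2-SVP in the gas phase wherever nothing else is named, with each barrier counted from the complex of the two partners. For the bonds, bond orders are Wiberg bond orders in the IAO basis and charges are IAO charges.

We begin at the reactant end and look at the two gaps that have to close and at the hydrogen on C2: at 1% of the stretch of the path in which the bonds change the electronic energy at B3LYP-D3(BJ)/def2-SVP in the gas phase is 12.5 kcal/mol above the complex of the two partners, with C9-H2 at 2.03 Å (bond order 0.04), C8-C4 at 2.52 Å (0.06), C2-H2 at 1.11 Å (0.88).

Next we ask how high the top is. The saddle point stands at a barrier of 27.9 kcal/mol in electronic energy above the complex of the two partners at B3LYP-D3(BJ)/def2-SVP in the gas phase. On the same geometry the second level gives a barrier of 34.6 kcal/mol in electronic energy above the complex of the two partners at ωB97M-V/def2-TZVP//B3LYP-D3(BJ)/def2-SVP in the gas phase. For the height, the blind forecast of 30.0 kcal/mol for the barrier in electronic energy above the complex of the two partners at B3LYP-D3(BJ)/def2-SVP in the gas phase came out 2.1 kcal/mol too high.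

Where along the stretch is that top? In the calculation, the transition state lies at 46% of the stretch of the path in which the bonds change. The blind forecast that the transition state would be central does not hold: judged by how far the bond changes have come, the transition state is early.

Now the sequence of the bonds. The forecast that C8-C4 would change before C2-H2 along the path stays open: the calculation does not settle it.

What is left is the product end, where we look at the same three contacts again: at 96% of the stretch of the path in which the bonds change the electronic energy at B3LYP-D3(BJ)/def2-SVP in the gas phase is 12.9 kcal/mol below the complex of the two partners, with C9-H2 at 1.10 Å (bond order 0.91), C8-C4 at 1.69 Å (0.93), C2-H2 at 1.91 Å (0.05). As to the shape of the whole path, the blind forecast that the path would run in one stage holds: the path has a single stage.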